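Given `c1(C)cc(C)cc(c1)/[CH:8]=[CH:5]/S(=O)(Cc1ccc(cc1)OC)=O.[cH:4]1o[cH:3][cH:2][cH:6]1>>COc1ccc(cc1)CS([C@@H:5]1[C@H:8]([C@@H:4]2[CH:6]=[CH:2][C@H:3]1O2)c1cc(cc(C)c1)C)(=O)=O`, the forecaster thought that furan should be a poor diene, because reaction would sacrifice the stabilisation of its ring. The forecaster saw the structures, the bonds that change, the method and the questions, and no number. Read left to right, the step is a Diels-Alder reaction.

What can be read off the drawing? Two bonds form, C8-C4 and C5-C3. C5-C8 drops to a single bond, C4-C6 and C2-C3 each drop to a single bond, and C6-C2 turns into a double bond. In the product an oxygen bridges C3 and C4, C5 bears the sulfonyl group, and C8 bears the dimethylphenyl ring.

What would decide the height of the barrier? The forecaster reasoned that the sulfonyl group should lower the acceptor orbital of the alkene and help. It reasoned that a sulfonyl group would activate less than a carbonyl group, since it should conjugate less well. The forecaster expected the aryl group on C8 to raise the barrier, because its conjugation with the alkene would be lost. The forecaster expected dispersion contact between furan and the aryl or benzyl groups to pull the energy down. From these items it concluded on a figure for the barrier.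

And the two new bonds? The forecaster reasoned that the sulfonyl group would polarise the alkene and make C8 the electrophilic end. It expected electron density from furan to build up on C5, which should favour stronger bonding at C8-C4. The aryl group on C8 might counter this in part, since its conjugation could stabilise developing charge or radical character there. That should favour C5-C3 bonding. The forecaster judged that the hindrance from the groups on C8 and C5 would roughly cancel. It concluded that the electronic bias of the sulfone should win. The forecaster assumed that reactions of furan would have tight transition states. The forecaster concluded that C8-C4 would be the shorter of the two at the transition state and C5-C3 the longer.

What do the numbers belong to? OrbMol v2 (a neural network potential) supplied both geometries and energies. The potential was built to copy ωB97M-V/def2-TZVPD. Energies and geometries both carry a correction from a small network trained on like steps at the potential's target DFT level. Counting starts at the separated molecules, with gas-phase electronic energy.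

How high does the barrier lie? The calculation finds a 16.3 kcal/mol barrier. The blind forecast of 18.0 kcal/mol for the barrier proved 1.7 kcal/mol too high. One starting conformer lies behind the barrier.

And how do the two sides of the step compare? The computed step comes with an energy of reaction of -16.6 kcal/mol between the separate, relaxed molecules of both sides.

A definition comes in here: GFN2-xTB supplied charges and Wiberg bond orders. What do the forming bonds show? The optimised structure has a C8-C4 bond order of 0.33 at the transition state and a C5-C3 bond order of 0.36. What of the bonds present in the reactants? The alkene link of the substrate carries a C5-C8 bond order of 1.45 at the saddle point. Around the furan ring, the same structure has a C4-C6 bond order of 1.33, a C6-C2 bond order of 1.53 and a C2-C3 bond order of 1.32.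

Distances remain to be asked about, and a distance needs a yardstick. For the finished bonds, the calculation returns C8-C4 at 1.57 Å at the product end and C5-C3 measuring 1.56 Å at the product end. How long is the C8-C4 contact in the saddle-point structure? The computed geometry shows C8-C4 at 2.15 Å at the saddle point. The forecast of 2.10 Å for C8-C4 proved 0.05 Å too short. And the other contact? The same geometry has C5-C3 of length 2.11 Å at the saddle. The forecast of 2.32 Å for C5-C3 was 0.21 Å too long. The sulfonyl group on the alkene lies under the diene (endo), and the other approach is not told here.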